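What energy does this step demand, `C[C@H](Cc1c(Cl)cc(O)c(OC[CH:2]=[CH2:1])[c:5]1)[C@@H](C)Cc1cc(O)c(O)cc1Cl>>C[C@H](Cc1c(Cl)cc(O)c2[c:5]1[C@H:2]([CH2:1])CO2)[C@@H](C)Cc1cc(O)c(O)cc1Cl`? In kind, the step is a closure of a five-membered ring by an aryl radical on an allyl group. In the reactant the radical centre is C5, a ring carbon with no hydrogen. One ring neighbour of C5 bears the allyloxy oxygen, and the other bears the carbon chain that links to the second ring. The ring carbon next to the chain-bearing one holds a chlorine, and the ring carbon next to the oxygen-bearing one holds a hydroxy group. C2 is the inner alkene carbon, bonded to the methylene group on oxygen, and C1 is the terminal alkene carbon. One bond forms, C2-C5, and C1-C2 turns into a single bond. In the product the radical centre is C1, a methylene carbon on C2. The new ring of the product holds one oxygen, two carbons of the benzene ring and two carbons of the former allyl group.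

How far apart are C2 and C5 at the saddle point, and what has happened there to the double bond between C1 and C2? The optimised structure shows C2-C5 at 2.30 Å in the transition structure, set beside C2-C5 at 1.53 Å in the path's last minimum. For the alkene bond, the calculation shows C1-C2 of length 1.32 Å at the path's reactant end, a C1-C2 distance of 1.35 Å at the saddle point and a C1-C2 distance of 1.48 Å at the product end of the path.

Behind energies and coordinates stands a neural network potential, OrbMol v2. For the energies, the zero is the reactant-side minimum, with gas-phase electronic energy. How high is the climb to this transition state? The computation shows a barrier of 2.7 kcal/mol. And what is the balance between the two sides? The step closes with a reaction energy that comes to -32.7 kcal/mol between the minima at either end. The path was traced from one initial conformer. The potential approximates ωB97M-V with def2-TZVPD.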